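How high is the barrier for this step? Begin with the drawing, and read what sits on each centre.

`[Pd+:3](<-[OH:6][B-:4](O)(O)[c:2]1ccc(cc1)F)([c:5]1n2ccnc(N(C)C)c2nc1-c1ccc(F)cc1)<-[P:1](C1CCCCC1)(C1CCCCC1)C1CCCCC1>>[Pd:3]([c:5]1c(-c2ccc(F)cc2)nc2n1ccnc2N(C)C)(<-[OH:6][B:4](O)O)([c:2]1ccc(cc1)F)<-[P:1](C1CCCCC1)(C1CCCCC1)C1CCCCC1`

At the start, Pd3 has a formal positive charge and B4 a formal negative charge. Pd3 holds C5, which lies in the five-membered ring of a fused bicyclic heteroaromatic system. The atom next to C5 in that ring bears a para-fluorophenyl group, and the six-membered ring bears a dimethylamino group. O6 gives both its electrons to Pd3, and B4 holds O6, two further hydroxy groups and a second para-fluorophenyl ring through C2. As drawn, the step is a transmetalation from boron to palladium. Pd3 carries tricyclohexylphosphine through P1. A neural network potential named OrbMol v2 provided the coordinates and energies. The drawing leaves it out, but C2 bridges B4 and Pd3 from the start. This is one step of the cycle, from a complex treated as already formed. What has to change? The bond Pd3-C2 is completed, and C2-B4 is lost.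

The forecaster saw mostly a shift of the aryl group across a four-membered ring of palladium, oxygen, boron and carbon, not a long-range approach, and took this preorganisation as a reason for a modest barrier. The electron-rich phosphine, sitting opposite C2, was thought to weaken the hold of palladium on that carbon and to make tightening Pd3-C2 costly. The bulk of the phosphine and the neighbouring heteroaryl group with its fluorophenyl substituent were thought to add strain as the aryl group settled into the plane, and the para fluorine was taken to make C2 slightly less nucleophilic, which ruled out a nearly free slide. The step looked clearly downhill to the forecaster, as the charge separation collapsed in the gas phase, a strong bond from palladium to the aryl group replaced a weak carbon-boron bond of the borate, and boron regained a neutral trigonal form with three oxygens. Part of that gain was thought to be lost, with the aryl group opposite the phosphine and the neutral boron acid only a weak donor through O6. At the transition state, the forecaster pictured C2 bridging both centres, with Pd3-C2 already near its final length and C2-B4 stretched well beyond a normal single bond.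

Now follow the atoms through the calculation. What does the metal look like at the top? At the transition state the four atoms on Pd3 pair off, C2 across from P1 and O6 across from C5. At the transition state Pd3-C2 measures 2.15 Å; it is 2.33 Å at the start and 2.04 Å at the end. On the forming bond at the transition state the forecaster said 2.20 Å, which is 0.05 Å too long. And what happens at boron? C2-B4 is 1.65 Å at the start and 1.99 Å at the transition state. For the breaking bond at the transition state the guess was 1.90 Å, 0.09 Å too short. B4-O6 goes from 1.56 Å at the start to 1.49 Å in the transition structure and to 1.40 Å at the end. The total of the angles between the oxygens at B4 reads 341° in the transition structure, against 329° at the start and 360° at the end. The angle C2-Pd3-O6 is 70° at the start, 80° at the transition state and 89° at the end. The angle P1-Pd3-C2 passes from 173° at the saddle to 174° at the end. The potential approximates ωB97M-V in def2-TZVPD. Now return to your opening question.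

The scale is gas-phase electronic energy, from the first minimum, if nothing else is said. The step climbs over a 13.2 kcal/mol barrier in electronic energy. The path began from one starting conformer. For the barrier in electronic energy the guess stood at 9.0 kcal/mol, 4.2 kcal/mol too low. The same step carries a barrier of 12.2 kcal/mol in free energy at 298 K, low modes treated after Grimme. Where does the energy finish? The end lies 5.2 kcal/mol below the start in electronic energy. The guess of -14.0 kcal/mol for the end minus the start in electronic energy ended up 8.8 kcal/mol too low. The free energy of the step at 298 K comes to -5.9 kcal/mol. The end then faces a barrier of 18.4 kcal/mol in electronic energy for the way back.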